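`C1CC1[C:2]([CH:8]=[CH2:7])=[CH2:1].C=C[CH:4]=[O:3]`

The bonds that have to be made and changed are C1-C4, C7-O3, C2-C8, C1-C2, C8-C7 and C4-O3, all between labelled atoms of the reaction as drawn: `C1CC1[C:2]([CH:8]=[CH2:7])=[CH2:1].C=C[CH:4]=[O:3]>>C=C[C@@H:4]1[CH2:1][C:2](C2CC2)=[CH:8][CH2:7][O:3]1`. The step drawn here, read from left to right, is a hetero-Diels-Alder reaction of a diene with a heterodienophile. The diene is `[CH2:7]=[CH:8][C:2](=[CH2:1])C1CC1`, an open chain of four carbons, C1, C2, C8 and C7, with the double bonds C1-C2 and C8-C7 joined through the single bond C2-C8. C1 and C7 are its two methylene ends. C2 is an inner carbon and bears the cyclopropyl group, a three-membered ring of carbons, while C8 bears one hydrogen. The heterodienophile is `C=C[CH:4]=[O:3]`, an aldehyde with a vinyl group on its carbonyl carbon. Its reacting pair is the carbon-oxygen double bond C4-O3: C4 bears one hydrogen and the vinyl group, and O3 bears nothing further. Two bonds form: C1-C4 joins one methylene end of the diene to the carbonyl carbon, and C7-O3 joins the other methylene end to the oxygen. C1-C2 drops to a single bond, C8-C7 drops to a single bond, and C4-O3 drops to a single bond, while C2-C8 rises to a double bond. At the saddle point the reacting atoms form a ring of six atoms, and the shape is endo. The product `C=C[C@@H:4]1[CH2:1][C:2](C2CC2)=[CH:8][CH2:7][O:3]1` holds a new six-membered ring with one oxygen in it and one double bond, C2-C8. In that ring C4 bears the vinyl group and a hydrogen and is a stereocentre as drawn, and C2 bears the cyclopropyl group. On geometries from B3LYP-D3(BJ)/def2-SVP throughout: electronic energies in the gas phase, with barriers from the separated molecules. Between M06-2X/def2-TZVP and ωB97M-V/def2-TZVP this step's barrier moves by +0.4 kcal/mol: from 24.9 kcal/mol to 25.3 kcal/mol. In its class, 638 steps computed alike, the same change comes to -0.2 kcal/mol in the median and to between -1.2 kcal/mol and +0.8 kcal/mol in eight of ten: this step lies inside that span. The class's median move, -0.2 kcal/mol, is small: what counts on a next step of this class computed alike is the allowance: the barrier at M06-2X/def2-TZVP with the median added came within 1.0 kcal/mol of the barrier at ωB97M-V/def2-TZVP in eight of ten or more of these steps. This step's own sum, 24.7 kcal/mol, misses its barrier at ωB97M-V/def2-TZVP by 0.6 kcal/mol: within the allowance.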